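`[CH:5]#[N+:9][NH-:1].N#C[C:4]1=[CH:7]C(=O)C=CC1=O`

Two bonds have to be made, C5-C4 and N1-C7, and this is the step as drawn: `[CH:5]#[N+:9][NH-:1].N#C[C:4]1=[CH:7]C(=O)C=CC1=O>>N#C[C@:4]12C(=O)C=CC(=O)[C@H:7]1[NH:1][N:9]=[CH:5]2`. The step drawn here, read from left to right, is a 1,3-dipolar cycloaddition of a nitrile imine to an alkene.

I read the left side now. In `[CH:5]#[N+:9][NH-:1]` C5 carries one hydrogen and a triple bond to N9. N9 carries the formal plus charge and is joined to N1. N1 carries the formal minus charge and one hydrogen. So the chain runs C5, N9, N1, three atoms long. In `N#C[C:4]1=[CH:7]C(=O)C=CC1=O` I see a six-membered ring with two carbonyl groups. C4 bears the cyano group. C7 bears a hydrogen and is double-bonded to C4. Each of these two ring carbons is joined to a carbonyl carbon.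

Now the right side. C5 is joined to C4, and N1 is joined to C7. The chain and the pair C4, C7 close one new ring. That ring has five members: C4, C7, N1, N9, C5. It shares C4-C7 with the six-membered ring. C4-C7 drops to a single bond. C5-N9 is drawn triple on the left and double on the right. N1 keeps its hydrogen, and C4 keeps the cyano group.

I need my terms before I follow the path. Energies are given in electronic energy at B3LYP-D3(BJ)/def2-SVP in the gas phase, unless something else is named, and a barrier is counted from the complex of the two partners. Also, the bond orders are of Wiberg's kind, in the IAO basis.

I watch C5-C4 and N1-C7 along the path, and I begin with one point on the climb. At 25% of the stretch of the path in which the bonds change the electronic energy at B3LYP-D3(BJ)/def2-SVP in the gas phase is 4.3 kcal/mol above the complex of the two partners, with C5-C4 at 2.46 Å (bond order 0.14), N1-C7 at 2.33 Å (0.20).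

Where does the transition state lie? The transition state comes at 36% of the stretch of the path in which the bonds change. How high does it stand? The climb comes out as a 5.1 kcal/mol barrier in electronic energy above the complex of the two partners at B3LYP-D3(BJ)/def2-SVP in the gas phase. Next to it I place a 5.8 kcal/mol barrier in electronic energy above the complex of the two partners at ωB97M-V/def2-TZVP//B3LYP-D3(BJ)/def2-SVP in the gas phase. How far have the bond changes come at that point? Judged by how far the bond changes have come at the transition state, 26% on average (under 40% early, over 60% late), the transition state is early; the per cent of the stretch says where it lies on the way, which is another measure.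

Do the two new bonds change together or one after the other? Along the path N1-C7 and C5-C4 change together. The path runs in one stage.

I read C5-C4 and N1-C7 once more. At 96% of the stretch of the path in which the bonds change the electronic energy at B3LYP-D3(BJ)/def2-SVP in the gas phase is 35.9 kcal/mol below the complex of the two partners, with C5-C4 at 1.64 Å (bond order 0.87), N1-C7 at 1.59 Å (0.90). The point at 96% of that stretch is not the path's end: its energy stands 7.6 kcal/mol above the minimum at the product end of the path. The calculation finds a reaction energy in electronic energy between the minima at the two ends of the path at B3LYP-D3(BJ)/def2-SVP in the gas phase that comes to -43.5 kcal/mol. For steps of this kind the more reliable ωB97M-V/def2-TZVP puts the reaction energy about 7 kcal/mol lower than B3LYP-D3(BJ)/def2-SVP does, which would make it about -50 kcal/mol for this step.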